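`c1ccc2c(-c3ccc([CH:2]=[O:6])o3)cccc2c1.[MnH:5]<-1<-2(<-[C-]#[O+])(<-[P:7](C)(CC[NH:8]1CC[P:1]2(C)C)C)<-[C-]#[O+]`

Next to the metal Mn5 sit the hydride H5, the phosphorus atoms P1 and P7 and the amine nitrogen N8 with its proton H8, and the partner is an aldehyde, C2-O6, on a furan ring whose other carbon beside the ring oxygen carries a naphthyl group: `c1ccc2c(-c3ccc([CH:2]=[O:6])o3)cccc2c1.[MnH:5]<-1<-2(<-[C-]#[O+])(<-[P:7](C)(CC[NH:8]1CC[P:1]2(C)C)C)<-[C-]#[O+]>>[Mn+:5]<-1<-2(<-[NH:8](CC[P:7]1(C)C)CC[P:1]2(C)C)(<-[C-]#[O+])<-[C-]#[O+].c1ccc2c(-c3ccc([CH2:2][O-:6])o3)cccc2c1`. In the starting complex Mn5 holds two carbon monoxide ligands and an amine pincer with two dimethylphosphino arms. The neural network potential OrbMol v2 gave both energies and geometries. What kind of step is drawn here? The step is the shift of a hydride from a pincer complex of manganese to a carbonyl group, as far as the ion pair. In the drawing C2-H5 forms, and Mn5-H5 breaks. The two molecules form one complex at the start. All three points were computed as singlets. The step ends at an ion pair, in which O6 is held by H8 on N8. It is not drawn, but at the end H5 is still held by Mn5 as well.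

The forecaster was given the structures, the type of step, the method and a remark on the start, and no number. The forecaster judged H5 quite hydridic, as the two donating phosphine arms enrich the metal in electrons, and it reasoned that the small methyl groups on P1 and P7 leave the approach to the hydride open. It expected H8 on N8 to form a hydrogen bond to O6, activating the carbonyl and holding the developing alkoxide against the cation, and it judged that this contact probably exists already in the starting minimum. It reasoned that this contact alone makes the separation of charge affordable in the gas phase. Against this, the forecaster noted that the electron-rich furan, with its naphthyl group, donates into the carbonyl and makes C2 a weaker acceptor. It also expected the loss of the hydride to leave a cationic, unsaturated metal, and it judged the step uphill with nothing around the ions to support them. The forecaster therefore placed the saddle point toward the end, though not at an extreme, and weighed the strong donor and the hydrogen bond against the charge separation and the deactivated aldehyde to reach a moderate barrier.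

Now to the calculation. OrbMol v2 approximates ωB97M-V/def2-TZVPD, and a small network taught at this level on like steps corrected its electronic energies. Zero-point energy is left out of the electronic energies, and a hydrogen moves in this step. The scale is gas-phase electronic energy, from the starting minimum. The step climbs over a barrier of 3.9 kcal/mol. Only one starting arrangement and conformer of the partners was followed. The end lies at -0.6 kcal/mol against the start, which counts as level.

Where is the hydride on its way across? At the transition state C2-H5 is 1.64 Å, and at the transition state Mn5-H5 stands at 1.69 Å. At the transition state the angle Mn5-H5-C2 comes to 144°, and O6-C2 is 1.24 Å at the saddle. Does the proton on N8 reach the aldehyde oxygen? O6···H8 is 1.95 Å at the saddle, and N8-H8 stands at 1.03 Å at the transition state. How far do the pincer atoms lie from the metal? Mn5-N8 reads 2.14 Å at the transition state, and at the saddle point Mn5-P1 comes to 2.25 Å. Mn5-P7 is 2.24 Å at the saddle.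

How did the forecast fare? On the barrier the forecaster gave 14.0 kcal/mol, which is 10.1 kcal/mol too high. On C2-H5 in the transition state the forecaster gave 1.55 Å, which is 0.09 Å too short, and the forecast of 1.80 Å for Mn5-H5 at the saddle point lay 0.11 Å too long. No bond lengths are given for the start and the end, as too few were checked. Just this step of the cycle was computed.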